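The drawing `C[C:1]1=[C:4](c2ccc(Br)cc2)[CH2:6][C:8](=O)[O:2][CH2:9]1>>C[C:1]([C:4](c1ccc(Br)cc1)=[CH2:6])=[CH2:9].O=[C:8]=[O:2]` puts a methyl group on C1 and a para-bromophenyl group on C4, the two carbons of the double bond in the lactone ring. Beside C4 stands the methylene carbon C6, and beside C1 stands the methylene carbon C9. The step drawn here, read from left to right, is a retro-hetero-Diels-Alder loss of carbon dioxide from a 3,6-dihydro-2-pyranone to a diene. The reactant `C[C:1]1=[C:4](c2ccc(Br)cc2)[CH2:6][C:8](=O)[O:2][CH2:9]1` has a six-membered ring made up of C1, C4, C6, C8, O2 and C9. C8 is the carbonyl carbon of the cyclic ester: it carries the carbonyl oxygen and is bonded to C6 and to the ring oxygen O2, and O2 is bonded to C9. Two bonds break, C6-C8 and C9-O2, and one molecule on the left gives two on the right. Each broken bond starts at a methylene carbon: C6 gives up a carbon partner and C9 gives up an oxygen partner. C8 leaves with both of its oxygens as `O=[C:8]=[O:2]`, where O2-C8 rises to a double bond. The remaining carbon frame is the diene `[CH2:9]=[C:1](C)[C:4](=[CH2:6])c1ccc(Br)cc1`. In it, C6-C4 rises to a double bond, C1-C9 rises to a double bond, and C4-C1 drops to a single bond. C6 and C9 are the two methylene ends of this diene, with C1 and C4 as its inner carbons. The barriers told here are electronic energies, all at B3LYP-D3(BJ)/def2-SVP; the structures are the gas-phase ones throughout, and a solvent model is laid on them in single-point calculations; as its zero a barrier has the reactant at its lowest located minimum. This step's barrier stands at 35.9 kcal/mol in a conductor-like polarizable continuum model of acetonitrile and at 37.0 kcal/mol in the SMD (solvation model based on density) continuum model of acetonitrile; that makes a shift of +1.1 kcal/mol. Across the 493 steps counted in this class, the shifts centre on a median of +0.7 kcal/mol, with eight of ten inside +0.3 kcal/mol to +1.1 kcal/mol; this step, itself counted, lies at the upper edge of that span. Where a further step of this class comes in, its barrier in the conductor-like model of acetonitrile plus 0.7 kcal/mol stands for the one in the SMD model of acetonitrile, in most cases within 0.4 kcal/mol, the span's greatest distance from the median; the margin is on the shift alone, not on how true either model is; at 0.4 kcal/mol the margin is over half of the median's 0.7 kcal/mol: the rule says which way the barrier shifts rather than how far. With this step's own numbers the rule reads 35.9 kcal/mol plus 0.7 kcal/mol, or 36.6 kcal/mol, while the SMD model of acetonitrile gives 37.0 kcal/mol, a distance of 0.4 kcal/mol, inside the margin; with nothing added the gap would be 1.1 kcal/mol.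

How often such an estimate holds was counted on some computed cases of the class; for further cases it may hold less often.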